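`C[O:6][CH2:7][CH2:1][CH:2]([OH:8])[OH:9]`

Bonds first. O6-H2 forms. C2-H2 breaks, C7-O6 breaks, C2-C1 breaks. One new bond, three broken ones. I write the whole step out to keep the labels straight: `C[O:6][CH2:7][CH2:1][CH:2]([OH:8])[OH:9]>>[H]/[O+:8]=[C-:2]\[OH:9].[CH2:7]=[CH2:1].C[OH:6]`.

I start from `C[O:6][CH2:7][CH2:1][CH:2]([OH:8])[OH:9]`. C2 carries H2 and the two hydroxyl oxygens O8 and O9. C2 is joined to C1, C1 to C7, C7 to the ether oxygen O6. O6 also holds a methyl group. I follow H2 now. It leaves C2 and ends on O6, and that gives methanol, `CO`. C7 and C1 are cut off on both sides, and C7-C1 rises to a double bond. That is ethene, `C=C`. What remains is C2 with O8 and O9 and no hydrogen of its own, drawn as `[H]/[O+]=[C-]\O`, where C2-O8 rises to a double bond. One molecule goes in, three come out.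

Now the saddle point. There the reacting atoms form a ring of five atoms. I count them off: C2, H2, O6, C7, C1. Good, the count stands.

The saddle point and the minima on both sides of it were optimised at B3LYP-D3(BJ)/def2-SVP in the gas phase. The other levels are single points on those structures. My questions are these. How high is the barrier for a step that cuts three bonds? How much does that number move when the dispersion term is taken away? How much does it move on going to the third level?

I fix the convention before any energy: what follows is electronic energy at B3LYP-D3(BJ)/def2-SVP in the gas phase wherever nothing else is named, with each barrier counted from the minimum at the reactant end of the path.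

Shifts come ahead of the barriers. I take the dispersion term to begin with: at B3LYP-D3(BJ)/def2-SVP, in electronic energy, the D3(BJ) dispersion term lowers the barrier, counted from the minimum at the reactant end of the path, by 1.2 kcal/mol. Next I change the level: set against B3LYP-D3(BJ)/def2-SVP, ωB97M-V/def2-TZVP//B3LYP-D3(BJ)/def2-SVP raises the barrier, counted from the minimum at the reactant end of the path, by 7.8 kcal/mol, both in electronic energy in the gas phase.

Then the barriers themselves, level by level in the order of their names: keeping the structures of the saddle point and of the minima on both sides as B3LYP-D3(BJ)/def2-SVP gave them, the barrier in electronic energy above the minimum at the reactant end of the path in the gas phase is 89.9 kcal/mol at B3LYP-D3(BJ)/def2-SVP, 91.0 kcal/mol at B3LYP/def2-SVP and 97.7 kcal/mol at ωB97M-V/def2-TZVP.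

The reaction energies get their own look. How much do they move between the same three levels? For the geometry's own level I note a reaction energy in electronic energy between the minima at the two ends of the path at B3LYP-D3(BJ)/def2-SVP in the gas phase that comes to 57.1 kcal/mol. With the dispersion term left out I note a reaction energy in electronic energy between the minima at the two ends of the path at B3LYP/def2-SVP//B3LYP-D3(BJ)/def2-SVP in the gas phase that comes to 56.3 kcal/mol. The third level brings a reaction energy in electronic energy between the minima at the two ends of the path at ωB97M-V/def2-TZVP//B3LYP-D3(BJ)/def2-SVP in the gas phase that comes to 57.2 kcal/mol.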